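Groups at the reacting atoms, read off `C[C:3]1=[CH:1][CH2:6][CH:11]=[C:9](c2ccco2)[CH2:4]1>>C[c:3]1[cH:1][cH:6][cH:11][c:9](-c2ccco2)[cH:4]1.[H][H]`: a methyl group on C3, next to C4; a furyl group, joined through the furan carbon beside the furan oxygen, on C9, on the other side of C4; and one hydrogen each on C1 and C11, the neighbours of C6. As drawn, from left to right, this step is a loss of dihydrogen from a cyclohexa-1,4-diene to an arene.

The reactant is a six-membered carbon ring with two double bonds as drawn, C1-C3 and C9-C11. The two remaining ring carbons, C6 and C4, are methylene carbons across the ring from each other, each bearing two hydrogens. H6 is one of the pair on C6, and H4 is one of the pair on C4. C6 is joined to C1 and C11; C4 is joined to C3 and C9. Each methylene carbon therefore has a double-bonded ring carbon on either side.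

Two bonds break, H6-C6 and C4-H4. One bond forms, H6-H4, and that pair leaves as the second product, a dihydrogen molecule. In the ring, C6-C1, C6-C11, C3-C4 and C4-C9, all single as drawn in the reactant, gain double-bond character. C1-C3 and C9-C11 become arene ring bonds. As drawn, the furan ring and the methyl group carry none of these changes.

What is new in the product, `C[c:3]1[cH:1][cH:6][cH:11][c:9](-c2ccco2)[cH:4]1`, is the benzene ring: C6 and C4 now bear one hydrogen each, and the methyl and furyl groups stand on that ring with C4 between them.

In this class one molecule passes through the saddle point; level, geometries and harmonic frequencies: B3LYP-D3(BJ)/def2-SVP, gas phase; both barriers count from the reactant at its lowest located minimum. Zero-point energy is what a molecule's vibrations keep at absolute zero; a barrier takes in its change from starting point to saddle point. This reaction's barrier: 48.1 kcal/mol in electronic energy, 43.3 kcal/mol with zero-point energy; the correction is -4.8 kcal/mol. Over 74 counted reactions of the class: a median of -4.6 kcal/mol, -5.0 kcal/mol to -4.4 kcal/mol for four in five. What to try on a further reaction of the class: take off 4.6 kcal/mol, allow a margin of 0.4 kcal/mol; at least four cases in five stayed inside that. Here: 43.5 kcal/mol with the median correction, 43.3 kcal/mol by the calculation: 0.2 kcal/mol apart, inside the margin.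

How often such an estimate holds was counted on some computed cases of the class; for further cases it may hold less often.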